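The reactant `CC[C:1](O)([OH:7])[C:8]1(C)[CH2:5][NH:9]1` carries two hydroxyl groups and an ethyl group on C1, and C1 is bonded to C8, a carbon of a three-membered ring that also holds N9 and the methylene carbon C5. C8 bears a methyl group as well. One hydroxyl group, O7 with its hydrogen H7, belongs to the reacting atoms. The products are `C[C:8]([CH3:5])=[NH:9]` and `CC[C:1](=[O:7])O`. Setting the two sides next to each other shows what must change: C5-H7 forms, while O7-H7, C1-C8 and C5-N9 break. In the drawn structures C1-O7 rises to a double bond, and C8-N9 rises to a double bond too.

The forecaster reasoned that a saturated carbon such as C5 should be a poor acceptor for a proton, having neither a lone pair nor pi density. It reasoned further that the geometry of the hydrogen transfer would be bent and that four bonds changing at once in a neutral molecule should be costly, so a high barrier was expected. The forecaster argued that C5 would need carbanion-like character to take up H7. That character was expected to build only as C5-N9 opens, an opening that should be pushed by density released from the cleaving C1-C8 bond. The forecaster concluded that C1-C8 should be strongly stretched at the saddle point, with H7 expected to sit largely on O7, its bond only slightly elongated.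

The saddle point and the energies are the RGD1 data set's: electronic energies at B3LYP-D3/TZVP in the gas phase, each side as the set optimised it, each molecule on its own. The set assigned the saddle point to this reaction with a trained classifier and reports no path followed from it at a DFT level. Bond orders (Wiberg, IAO basis) and IAO charges are ours, at B3LYP-D3(BJ)/def2-SVP on the set's geometries.

At the saddle point the reacting atoms form a ring of six atoms. The optimised structure has 1.31 Å for C5-H7 and 1.29 Å for O7-H7 and 1.79 Å for C1-C8 and 2.12 Å for C5-N9 at the transition state. For the hydroxyl bond, the forecast of 1.10 Å for O7-H7 came out 0.19 Å too short. The forecast of 2.10 Å for C1-C8 came out 0.31 Å too long. How far has each bond come? Among the bonds to hydrogen, C5-H7 has made 52% of its change in bond order, and O7-H7 has made 55% of its change in bond order. The two heavy-atom bonds differ: C5-N9 has made 63% of its change in bond order, whereas C1-C8 has made 33% of its change in bond order. Comparing the carbon-carbon bond with the proton's departure: the blind forecast that C1-C8 would be further along than O7-H7 at the transition state does not hold: at the transition state, O7-H7 is further along than C1-C8. The bond orders say the same of the ring bond, because the bond order of C1-C8 at the transition state, 0.62, is larger than that of C5-N9, 0.39. As a whole, on average the four forming and breaking bonds stand at 50% of their change in bond order at the transition state, and the transition state is central.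

How high is the climb? The calculation finds a barrier above the reactant that comes to 72.7 kcal/mol. On this energy, the blind forecast of 60.0 kcal/mol for the barrier came out 12.7 kcal/mol too low. The comparison of the two sides yields a reaction energy that comes to -26.2 kcal/mol. The way back has a reverse barrier above the separate products that comes to 98.9 kcal/mol.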